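The structure drawn here is `C(NCc1c[n:6][c:4]([cH:2]c1C)[C:1](=[O:3])[NH:9][c:8]1c(C)c(cc(F)[cH:5]1)-c1cc2c(OCCO2)cc1)CO`. From the hydroxyl end, a hydroxyethyl chain leads through a secondary amine and a methylene group to a pyridine ring, which also carries a methyl group on the neighbouring carbon. Around that ring, N6 stands next to C4, and C4 carries the carbonyl carbon C1, with O3 attached. C1 is bonded to the amide nitrogen N9, which holds H9 and C8 of a second aromatic ring. That ring bears a methyl group beside C8, then a benzene ring fused to a dioxane ring, and a fluorine beyond C5. The moving part is C1-N9. What happens here is a rotation about the bond from carbon to nitrogen of an N-aryl amide. The side of O3 is held by H9 at the start and by C8 at the end. The origin of geometries and energies is a neural network potential, OrbMol v2.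

The forecaster took the start for the less favoured cis-type amide, with the bulky aryl group crowded against the pyridine ring, and the end for the ordinary trans-type amide. In the end form, the reasoning ran, the pyridine could turn N6 toward H9 and form an internal hydrogen bond, which also placed the lone pair of N6 away from O3 and kept the picolinoyl unit flat and conjugated. Adding the intrinsic amide preference, the relief of dipoles and the relieved crowding, the forecaster judged the end clearly lower than the start. The barrier was taken to require breaking the resonance between N9 and the carbonyl, and the aryl group on N9 was thought to lower it by competing for the nitrogen lone pair. The ortho methyl group, by twisting the ring, was held to cancel part of that help, and the electron-poor pyridine acyl group to raise the barrier somewhat. Starting from the higher form, the forecaster subtracted the energy gap from the barrier estimated for the stable form. At the transition state, nitrogen was expected to pyramidalise and lose double-bond character, stretching C1-N9.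

Gas-phase electronic energy is meant, counted from the first minimum, unless said otherwise. The computation yields a 14.2 kcal/mol barrier in electronic energy and a free energy barrier of 13.5 kcal/mol at 298 K (Grimme's treatment of low modes). The path was traced from a single starting conformer. The guess for the barrier in electronic energy, 12.5 kcal/mol, was 1.7 kcal/mol too low. The end lies 7.8 kcal/mol below the start in electronic energy. The guess for the end minus the start in electronic energy, -7.5 kcal/mol, lay 0.3 kcal/mol too high. The profile also holds 22.0 kcal/mol in electronic energy for the reverse step. In free energy at 298 K the end lies at -7.3 kcal/mol against the start. The potential approximates ωB97M-V in def2-TZVPD.

C1-N9 is 1.36 Å at the start, 1.43 Å in the transition state and 1.36 Å at the end. The guess of 1.43 Å for the axis at the saddle point met the computed value. At the start the angle sum at N9 is 359°, at the saddle point about 350°, at the end 360°. C1-O3 is 1.22 Å at the start, 1.20 Å at the saddle point and 1.22 Å at the end. The torsion O3-C1-N9-H9 reads 74° at the saddle point, against about 5° at the start and about 180° at the end. The torsion angle O3-C1-N9-C8 is about -165° at the start, -67° at the transition state and about 0° at the end. At the saddle point both groups on N9 lean toward O3, one on each face of the carbonyl plane. At the start the contact H9···N6 is 3.8 Å, at the transition state 3.3 Å, at the end 2.1 Å. The group joined through N9-C8 turns as well. At the start the departure from flat about N9-C8 is about 50°, at the saddle point about 20°, at the end about 5°. The tilt about C4-C1, counted from flat, is about 35° at the start, about 5° in the transition structure and about 0° at the end. Only one of the two paths over the top was computed.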